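`CC(C)[C:2]#[N+:5][O-:7].c1coc([C:9]#[N:6])n1`

The bonds to be made and broken are read from the drawing, with C2-N6 and O7-C9 as the two to make: `CC(C)[C:2]#[N+:5][O-:7].c1coc([C:9]#[N:6])n1>>CC(C)[c:2]1[n:5][o:7][c:9](-c2ncco2)[n:6]1`. The step drawn here, read from left to right, is a 1,3-dipolar cycloaddition of a nitrile oxide to a cyano group. One molecule, `CC(C)[C:2]#[N+:5][O-:7]`, is isopropyl nitrile oxide: a chain of C2, N5 and O7, with a triple bond between C2 and N5, a formal plus charge on N5, a formal minus charge on O7 and an isopropyl group on C2. The other molecule, `[N:6]#[C:9]c1ncco1`, is an oxazole, a five-membered ring holding one oxygen and one nitrogen, with the cyano group on the ring carbon between them. In that cyano group C9 is the carbon and N6 the nitrogen, joined by a triple bond. C2 bonds to N6 and O7 bonds to C9. Neither C2-N5 nor N6-C9 is lost outright: each triple bond is drawn as a ring bond in the product. The product, `CC(C)[c:2]1[n:5][o:7][c:9](-c2ncco2)[n:6]1`, holds a new five-membered ring of C2, N5, O7, C9 and N6, free of formal charges, where C2 bears the isopropyl group and C9 bears the oxazole ring.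

One level throughout, B3LYP-D3(BJ)/def2-SVP, gas phase, geometries and harmonic frequencies included; in this class two molecules meet at the saddle point; each barrier is taken from the separated molecules. A barrier with zero-point energy is the electronic barrier plus the change in the energy that vibrations retain at absolute zero. This step has an electronic barrier of 8.7 kcal/mol; with zero-point energy it stands at 9.3 kcal/mol: a correction of +0.6 kcal/mol. 67 steps of the class are counted: their median correction is +0.7 kcal/mol, and four of five run from +0.4 kcal/mol to +1.2 kcal/mol; this step's correction lies inside that range. A margin of 0.5 kcal/mol around the electronic barrier plus 0.7 kcal/mol took in at least four in five of these steps: keep it for a further step. Here: 8.7 kcal/mol plus 0.7 kcal/mol makes 9.4 kcal/mol, against 9.3 kcal/mol computed: 0.1 kcal/mol apart, inside the margin.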